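The forecaster thought at once of a four-membered ring of reacting atoms when it saw the two structures. The reactant is `CC(C)=C(C)N[CH:9](N)[OH:6]`. C9 carries H9, the hydroxyl oxygen O6 with its hydrogen H6, an amino group, and a nitrogen that ties it to the methyl-substituted alkene. The products are `CC(C)=C(C)N[C:9](N)=[O:6]` and `[H][H]`. Set side by side, the drawings show what has to change. C9-H9 breaks. O6-H6 breaks. H6-H9 forms. C9-O6 rises to a double bond. The alkene and its methyl groups are drawn the same on both sides.

The forecaster reasoned that losing two hydrogens through so tight a ring should be costly. It pictured a hydride-like hydrogen on carbon and a protic hydrogen on oxygen that would have to come close to each other in a geometry with no room to adjust. The forecaster argued that the lone pairs of the two nitrogen atoms should push electron density toward the carbon and make its hydrogen easier to release. It thought that the same nitrogens would stabilise the developing carbonyl group at the saddle point. The forecaster concluded that this help should bring the barrier below that of a simple alcohol, but that the step would remain hard.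

On the bond lengths, the forecaster expected the carbon-hydrogen bond to be stretched beyond its normal value, because the carbon would have to flatten and its hydrogen would be the one with the greater distance to cover. The oxygen-hydrogen bond should be less extended in the forecaster's view, since the proton would need to move less and the new bond to the other hydrogen should draw it in. With breaking advanced on the carbon side and the oxygen side less so, the forecaster judged that the transition state would be central.

Now to what the calculation gives for the geometry. The saddle point shows H6-H9 at 1.42 Å and C9-H9 at 2.03 Å and O6-H6 at 1.04 Å at the transition state. How much bonding is left in each contact is the next question, and a word on definitions belongs here: bond orders are Wiberg bond orders in the IAO basis and charges are IAO charges, at B3LYP-D3(BJ)/def2-SVP on the data set's geometries. The calculation gives a C9-H9 bond order of 0.19 at the transition state, an O6-H6 bond order of 0.58 and an H6-H9 bond order of 0.23. For the carbon-oxygen contact it gives a C9-O6 bond order of 1.09. On how far each breaking bond has come: C9-H9 has made 79% of its change in bond order, and O6-H6 has made 31% of its change in bond order. For the new bond between the two hydrogens, H6-H9 has made 21% of its change in bond order. Over the whole set, the three forming and breaking bonds have made 44% of their change in bond order on average. The charges say what kind of hydrogens these are: the calculation gives H9 with a charge of -0.55 e and H6 with a charge of 0.31 e. Their heavy-atom neighbours appear as C9 with a charge of 0.53 e and O6 with a charge of -0.55 e.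

With the geometry in hand, the question is what the step costs. For what comes next, energies are given in electronic energy at B3LYP-D3/TZVP in the gas phase, unless something else is named, and a barrier is counted from the reactant as the data set optimised it on its own. Bond orders and charges are ours, at B3LYP-D3(BJ)/def2-SVP on the geometries of the RGD1 data set; the energies are that set's own, at B3LYP-D3/TZVP; the set assigned the saddle point to this reaction with a trained classifier, and it reports no path followed from it at a DFT level. The calculation gives a barrier in electronic energy at B3LYP-D3/TZVP in the gas phase (above the reactant as the data set optimised it on its own) that comes to 61.4 kcal/mol. For the balance between the two sides it gives a reaction energy of -1.7 kcal/mol in electronic energy at B3LYP-D3/TZVP in the gas phase (between the molecules of the two sides, each as the data set optimised it on its own). The back reaction, dihydrogen adding to the carbonyl group, faces a 63.1 kcal/mol reverse barrier in electronic energy at B3LYP-D3/TZVP in the gas phase (above the separate products, each as the data set optimised it on its own).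

That leaves the comparison, item by item. On the look of the saddle point: the blind forecast that the transition state would be central holds: the saddle point is central. On the bond from carbon to its hydrogen: the blind forecast of 1.52 Å for C9-H9 at the transition state is 0.51 Å shorter than the calculated value. On the hydroxyl bond: the forecast of 1.26 Å for O6-H6 is 0.22 Å longer than the calculated value. On the height of the barrier: the blind forecast of 82.0 kcal/mol for the barrier in electronic energy at B3LYP-D3/TZVP in the gas phase (above the reactant as the data set optimised it on its own) lies 20.6 kcal/mol over the calculated value.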